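Start with what the forecaster could see, and what not. It saw the enone `C=[C:2]([C:5](C)=O)[CH:3](C)C`, the two products `C=[C:2]=[C:3](C)C` and `C[CH:5]=O`, and the list of bonds that change. It saw no energy, no length and no bond order from any calculation. You can read the same things off the drawings. C2 carries the acetyl carbon C5 and the isopropyl carbon C3, and C3 carries H3. C3-H3 breaks, C5-H3 forms, C5-C2 breaks. The reacting atoms H3, C3, C2 and C5 make a ring of four atoms at the transition state.

How did the reasoning go from there? The forecaster reasoned that a hydrogen hop across a four-membered array, tied to the cleavage of a carbon-carbon bond, should be costly. It thought that the tertiary position of H3 would ease the transfer somewhat, and it reasoned that this would only partly make up for the cost of the small ring. The forecaster judged that the products should lie above the enone in energy. The forecaster inferred that the transition state should therefore be late. It pictured H3 as closer to C5 than to C3, with the old bond to C3 expected to be stretched and the new one to C5 expected to be fairly well made.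

Now the calculation, and you take the geometry to begin with. Where does H3 sit at the saddle point? The optimised structure has C5-H3 measuring 1.22 Å at the transition state, against C5-H3 measuring 1.12 Å at the product end of the path. On this new bond, the blind forecast of 1.32 Å for C5-H3 at the transition state is 0.10 Å longer than the calculated value and counts as a hit. The bond that H3 leaves starts with C3-H3 measuring 1.10 Å at the reactant end of the path, and the saddle point shows C3-H3 measuring 1.88 Å at the transition state. The forecast of 1.48 Å for C3-H3 is 0.40 Å shorter than the calculated value.

What about the carbon-carbon bond that has to go? The computed geometry starts with C5-C2 measuring 1.51 Å at the reactant end of the path and then has C5-C2 measuring 1.57 Å at the transition state.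

How far has each bond come? A word on the measures before you look: the charges are IAO charges and the bond orders are of Wiberg's kind, in the IAO basis, at B3LYP-D3(BJ)/def2-SVP. For the hydrogen transfer, C3-H3 stands at 83% of its change in bond order at the transition state, and C5-H3 stands at 78% of its change in bond order. For the cleavage, C5-C2 stands at 17% of its change in bond order. You can put the three on one scale: on average the three forming and breaking bonds stand at 59% of their change in bond order. As to where the saddle point lies on the path, the blind forecast that the transition state would be late does not hold: the transition state is central.

How high is the climb? The convention comes in here: energies are given in electronic energy at M06-2X/def2-TZVP//B3LYP-D3(BJ)/def2-SVP in the gas phase, unless something else is named, and a barrier is counted from the minimum at the reactant end of the path. The calculation finds a barrier in electronic energy above the minimum at the reactant end of the path at M06-2X/def2-TZVP//B3LYP-D3(BJ)/def2-SVP in the gas phase that comes to 87.8 kcal/mol. For that height, the blind forecast of 68.0 kcal/mol for the barrier in electronic energy above the minimum at the reactant end of the path at M06-2X/def2-TZVP//B3LYP-D3(BJ)/def2-SVP in the gas phase lies 19.8 kcal/mol under the calculated value.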